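An ethyl group sits on the imine carbon and a methyl group on the imine nitrogen in `[CH3:9][OH:6].CC/[CH:3]=[N:5]/C>>[CH2:9]=[O:6].CC[CH2:3][NH:5]C`. The step drawn here, read from left to right, is an uncatalysed transfer of two hydrogens from an alcohol to an imine. The alcohol is methanol, `[CH3:9][OH:6]`, whose carbon C9 carries three hydrogens, H9 among them, and whose oxygen O6 carries H6. The imine, `CC/[CH:3]=[N:5]/C`, has its double bond between C3 and N5, and C3 also carries one hydrogen. On the product side stand formaldehyde, `[CH2:9]=[O:6]`, and the secondary amine methylpropylamine, `CC[CH2:3][NH:5]C`. Two bonds are new there, H9-C3 and H6-N5, and two are gone, H9-C9 and O6-H6. H9 passes from C9 to C3, and H6 passes from O6 to N5. C9-O6 rises to a double bond and C3-N5 drops to a single bond. C3 ends up with two hydrogens beside its ethyl group, and N5 with one hydrogen beside its methyl group. Both levels are run on one set of geometries, from B3LYP-D3(BJ)/def2-SVP; a reaction energy is the difference between the separate, relaxed molecules of the two sides; the comparison is of electronic energies in the gas phase. For this step the calculation gives a reaction energy of 3.3 kcal/mol at M06-2X/def2-TZVP and of 2.0 kcal/mol at ωB97M-V/def2-TZVP: a shift of -1.3 kcal/mol. In this class, with 168 steps counted, the same change of level shifts the reaction energy by -1.2 kcal/mol in the median, by -1.6 kcal/mol to -0.9 kcal/mol in eight of ten; this step is among those counted and lies inside that span. With a further step of this class in hand, the class's rule gives its reaction energy at ωB97M-V/def2-TZVP as the one at M06-2X/def2-TZVP less 1.2 kcal/mol; the margin is 0.4 kcal/mol (how far the span above reaches from its median); it is the shift's spread that the margin measures: how near either level comes to the true value is another matter. Applied to this step, the rule turns 3.3 kcal/mol into 2.1 kcal/mol (less 1.2 kcal/mol), against 2.0 kcal/mol at ωB97M-V/def2-TZVP, a gap of 0.1 kcal/mol, inside the margin.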